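In `C=[C:8]([CH:9]=O)[CH:2](O)[NH2:1]>>C=[C:8]=[CH:2]O.O=[CH:9][NH2:1]`, N1-C9 has to be made while C8-C9 and C2-N1 have to be broken: what does this step look like, and what happens to its barrier between two kinds of calculation?

A class here gathers steps in which the same bonds change; in this step a carbon-nitrogen bond forms, a carbon-carbon bond breaks, a carbon-nitrogen bond breaks and a carbon-carbon single bond becomes a double bond; its fellow members are steps that start from one molecule, from two public data sets, recomputed here. The class takes in which changing bonds share an atom and leaves out all else in a structure; in size the members go up to 10 non-hydrogen atoms.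

Let us take it from the drawing. The reactant `C=[C:8]([CH:9]=O)[CH:2]([NH2:1])O` is one small open-chain molecule with four carbons, one nitrogen and two oxygens. C8 is its branch point: it carries a methylene end by a double bond, and the aldehyde carbon C9 and the carbon C2 by single bonds. C2 carries a hydroxyl group, the amino nitrogen N1 and one hydrogen. C9 carries its oxygen by a double bond and one hydrogen, and N1 carries two hydrogens. The amino nitrogen changes carbon, and the aldehyde carbon leaves the chain with it. At the saddle point, N1, C2, C8 and C9 form a ring of four atoms. C2-C8 rises to a double bond, which gives C8 two double bonds in the allenol `C=[C:8]=[CH:2]O`, one to the methylene end and one to C2, whose remaining substituent besides hydrogen is the hydroxyl group. C9 now bears N1 in formamide, `NC=O`.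

Gas phase, electronic energies, barriers from the minimum at the reactant end of the path; the geometries come from B3LYP-D3(BJ)/def2-SVP. From B3LYP-D3(BJ)/def2-SVP to ωB97M-V/def2-TZVP this step's barrier goes from 57.9 kcal/mol to 63.5 kcal/mol: by +5.6 kcal/mol. That move has a median of +3.8 kcal/mol in its class (419 steps computed alike) and runs from +0.7 kcal/mol to +7.7 kcal/mol in eight of ten: this step lies inside that span. The class's median move, +3.8 kcal/mol, is smaller than the allowance, so it is the allowance that counts; take the barrier at B3LYP-D3(BJ)/def2-SVP of a next step computed alike and add the median of its class; the barrier at ωB97M-V/def2-TZVP should lie within 3.9 kcal/mol of that: of the steps counted, eight of ten or more bear that out. If nothing is added, this step's barrier at B3LYP-D3(BJ)/def2-SVP is 5.6 kcal/mol off the one at ωB97M-V/def2-TZVP; adding the median gives 61.7 kcal/mol and leaves 1.8 kcal/mol: within the allowance. The 419 steps counted include this step.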